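Start with the bonds, and read them from the drawing: `F[C@H:5]([CH:3]=[CH2:2])[C@@H:1](F)[CH:8]=[CH2:9]>>F/[CH:5]=[CH:3]/[CH2:2][CH2:9]/[CH:8]=[CH:1]/F`. C2-C9 forms and C5-C1 breaks. Now look at what stands around those two bonds. C5 carries a fluorine and the double bond C3-C2, while C1 carries a fluorine and the double bond C8-C9. The methylene ends, C2 and C9, are the atoms that join. C3-C5 rises to a double bond, and so does C1-C8. C2-C3 drops to a single bond, and so does C8-C9. Each fluorine stays on its carbon, so you finish with a chain of six carbons and a fluorine at each end.

The step drawn here, read from left to right, is a Cope rearrangement.

At the saddle point the reacting atoms form a ring of six atoms, a boat. So what do you want to know? How high is that saddle point? How much does the height depend on the method you use? What does a surrounding medium do to it? And where does the step end?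

Before any number, fix the convention: unless something else is named, an energy here is an electronic energy at ωB97M-V/def2-TZVP on geometries from B3LYP-D3(BJ)/def2-SVP in the gas phase and a barrier is counted from the reactant at its lowest located minimum. How high, then? The reactant faces a 50.1 kcal/mol barrier in electronic energy above the reactant at its lowest located minimum at ωB97M-V/def2-TZVP//B3LYP-D3(BJ)/def2-SVP in the gas phase.

Is that the one figure you can quote? Keep the geometries and change the method. On the geometries optimised at B3LYP-D3(BJ)/def2-SVP, the saddle point's and those of the minima on both sides, the barrier in electronic energy above the reactant at its lowest located minimum in the gas phase comes to 42.0 kcal/mol at B3LYP-D3(BJ)/def2-SVP, 48.1 kcal/mol at M06-2X/6-311+G(d,p), 47.8 kcal/mol at M06-2X/def2-TZVP, 49.2 kcal/mol at ωB97X-D/def2-SVP and 50.1 kcal/mol at ωB97M-V/def2-TZVP.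

Now measure the methods against the one that built the geometries. With B3LYP-D3(BJ)/def2-SVP as the reference, M06-2X/6-311+G(d,p)//B3LYP-D3(BJ)/def2-SVP gives a barrier, counted from the reactant at its lowest located minimum, that is 6.1 kcal/mol higher, in electronic energy in the gas phase. Take the larger basis with that same functional next: with B3LYP-D3(BJ)/def2-SVP as the reference, M06-2X/def2-TZVP//B3LYP-D3(BJ)/def2-SVP gives a barrier, counted from the reactant at its lowest located minimum, that is 5.8 kcal/mol higher, in electronic energy in the gas phase. The third comparison brings in another functional. With B3LYP-D3(BJ)/def2-SVP as the reference, ωB97X-D/def2-SVP//B3LYP-D3(BJ)/def2-SVP gives a barrier, counted from the reactant at its lowest located minimum, that is 7.2 kcal/mol higher, in electronic energy in the gas phase.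

What about the medium? The barrier, counted from the reactant at its lowest located minimum, moves by 0.6 kcal/mol on the way from the gas phase into a conductor-like polarizable continuum model of acetonitrile, at B3LYP-D3(BJ)/def2-SVP, in electronic energy: the two values count as about the same. Change the model and keep the solvent. The barrier, counted from the reactant at its lowest located minimum, moves by 0.7 kcal/mol on the way from the gas phase into the SMD (solvation model based on density) continuum model of acetonitrile, at B3LYP-D3(BJ)/def2-SVP, in electronic energy: the two values count as about the same. Now change the solvent. The barrier, counted from the reactant at its lowest located minimum, moves by 0.3 kcal/mol on the way from the gas phase into a conductor-like polarizable continuum model of toluene, at B3LYP-D3(BJ)/def2-SVP, in electronic energy: the two values count as about the same. One model remains. The barrier, counted from the reactant at its lowest located minimum, moves by 0.3 kcal/mol on the way from the gas phase into the SMD (solvation model based on density) continuum model of toluene, at B3LYP-D3(BJ)/def2-SVP, in electronic energy: the two values count as about the same.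

And where does the step lead? The path has a reaction energy of 0.5 kcal/mol in electronic energy between the minima at the two ends of the path at ωB97M-V/def2-TZVP//B3LYP-D3(BJ)/def2-SVP in the gas phase. It also has a reaction energy of -1.8 kcal/mol in electronic energy between the minima at the two ends of the path at B3LYP-D3(BJ)/def2-SVP in the gas phase.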